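`COC[C:5]#[N+:9][N-:6]C.C/[CH:2]=[N:4]/C`

The ring to follow has five atoms, C5, N9, N6, C2 and N4, and it closes in this reaction: `COC[C:5]#[N+:9][N-:6]C.C/[CH:2]=[N:4]/C>>COC[C:5]1=[N:9][N:6](C)[C@@H:2](C)[N:4]1C`. As drawn, from left to right, this step is a 1,3-dipolar cycloaddition of a nitrile imine to an imine. Partner A is `C[N-:6][N+:9]#[C:5]COC`, which bears C5, N6 and N9, and partner B is `C/[CH:2]=[N:4]/C`, which bears C2 and N4.

Reading the drawing, two bonds form, C5-N4 and N6-C2, and none is drawn as breaking. N4-C2 drops to a single bond, and C5-N9, drawn triple in partner A, is drawn double in the ring. The atoms that react carry few groups: C5 bears a methoxymethyl group, N6 and N4 each bear a methyl group, and C2 bears a methyl group and a hydrogen. Three questions stand open. Do the two new bonds grow at one pace, or does one of them get ahead? Where between the two ends of the path does the saddle point lie? And what does it cost to bend each partner into shape?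

The optimised transition state, a saddle point with a single imaginary frequency of 282i cm-1, has 2.07 Å for C5-N4 and 2.60 Å for N6-C2 at the transition state. The finished ring has C5-N4 at 1.40 Å at the product end of the path and N6-C2 at 1.47 Å. A word on terms is needed for the next measure of progress: by bond order is meant the Wiberg bond order in the IAO basis, by charge the IAO charge, at B3LYP-D3(BJ)/def2-SVP. The saddle point carries C5-N4 with a bond order of 0.31 at the transition state and N6-C2 with a bond order of 0.11, while the bonds inherited from the partners stand at C5-N9 with a bond order of 1.93 and N4-C2 with a bond order of 1.77. C5-N4 has covered 28% of the way to its product bond order, and N6-C2 has covered 11% of the way to its product bond order. Along the path N6-C2 lags behind C5-N4, and the path runs in two stages through a single transition state, with no minimum between them. On average the two forming bonds stand at 19% of their change in bond order at the transition state, and the transition state is early.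

Now the energies. What follows is electronic energy at ωB97X-D/def2-SVP on geometries from B3LYP-D3(BJ)/def2-SVP in the gas phase, with each barrier counted from the complex of the two partners, wherever nothing else is named. On the matter of bending, the electronic distortion energy of partner A at B3LYP-D3(BJ)/def2-SVP in the gas phase, 14.7 kcal/mol, is larger than that of partner B, 1.3 kcal/mol. Set against this stands an electronic interaction energy of -16.4 kcal/mol between the two distorted partners at the transition state at B3LYP-D3(BJ)/def2-SVP in the gas phase. The climb to the saddle point comes out as a barrier of 10.7 kcal/mol at ωB97X-D/def2-SVP//B3LYP-D3(BJ)/def2-SVP in the gas phase, in electronic energy, above the complex of the two partners. The ring closes the step with a reaction energy of -64.4 kcal/mol at ωB97X-D/def2-SVP//B3LYP-D3(BJ)/def2-SVP in the gas phase, in electronic energy, between the minima at the two ends of the path.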